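`c1c(N2CCN(CC2)C[CH2:5][CH2:4][N:8]([CH:6](C)C)[C:2]([c:7]2cccc[cH:3]2)=[O:1])c(OC)ccc1`

I count three rings. A benzene ring with a methoxy group sits on one nitrogen of a piperazine ring, and the methoxy is on the carbon beside that link. The other piperazine nitrogen carries a propyl chain, which runs through C5 and C4 to N8. N8 also holds an isopropyl group through C6 and the carbonyl carbon C2. C2 carries a second benzene ring through C7.

`c1c(N2CCN(CC2)C[CH2:5][CH2:4][N:8]([CH:6](C)C)[C:2]([c:7]2cccc[cH:3]2)=[O:1])c(OC)ccc1`

I read the moving part off the drawing: C2-N8. The motion is a rotation around the carbon-nitrogen bond of a tertiary amide.

The forecaster began with the lone pair on N8, which fed into the carbonyl and gave the axis partial double-bond character that the turn had to break. At the top, that lone pair was pictured in the carbonyl plane, with N8 going pyramidal and the axis stretching. The forecaster then judged the barrier lower than in a simple amide, as crowding twisted the ring on C2 out of the amide plane and left little conjugation to lose or gain. The branched isopropyl group strained the planar form, and the turn was thought to relieve part of that strain. The isolated molecule also had no surroundings to stabilise its polar planar form, which lowered the barrier again. The start, with C6 by O1 and C4 by the ring, was taken as the better arrangement or near it, and the long chain as a spectator. The forecaster settled on a barrier a little under that of an unbranched dialkyl benzamide.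

Now the calculation. The origin of both geometries and energies is a neural network potential, OrbMol v2. I hold the forecast against the numbers one at a time. First the axis. C2-N8 runs from 1.36 Å before the turn to 1.43 Å at the transition state and to 1.37 Å after the turn. The guess for the axis at the transition state, 1.45 Å, was 0.02 Å too long. N8 next. Before the turn the total of the bond angles around N8 is 359°, at the saddle point about 340°, after the turn 358°. Then I track the two carbons on N8. The torsion O1-C2-N8-C4 goes from about 160° before the turn to 65° in the transition structure and to about 5° after the turn. The dihedral angle O1-C2-N8-C6 runs from about -10° through -66° in the transition state to about -160°. C6 and C4 trade places: C6 is on the side of O1 before the turn, C4 after the turn. At the saddle point C6 and C4 straddle the carbonyl plane and lean toward O1. The potential approximates ωB97M-V in def2-TZVPD. The group joined through C2-C7 turns as well. At the saddle point the departure from flat about C2-C7 comes to about 5°; it is about 50° before the turn and about 55° after the turn. C4-N8 turns as well on the way. The torsion C5-C4-N8-C2 moves from about -45° through 71° in the transition state to about 95°.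

Time for the energy. The scale is gas-phase electronic energy, from the starting form. The turn costs a 12.0 kcal/mol barrier. One starting conformer lies behind the barrier. The guess for the barrier, 13.5 kcal/mol, came out 1.5 kcal/mol too high. End minus start is -0.7 kcal/mol, too little to call one the lower. One last line for my notes. Only one of the two paths over the top was calculated.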